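`C/[N:5]=[C:7](\C1CC1)[O:9][C:8](C)=O`

N5-C8 has to be made and O9-C8 has to be broken in `C/[N:5]=[C:7](\C1CC1)[O:9][C:8](C)=O>>C[N:5]([C:7](C1CC1)=[O:9])[C:8](C)=O`. The step drawn here, read from left to right, is a Mumm rearrangement.

What is the reactant? It is an isoimide built around C7. Three partners surround C7: a cyclopropyl group, N5 through a double bond, and O9 through a single bond. N5 bears a methyl group beside that double bond. O9 is the bridge of the molecule, bonded to C7 on one side and to C8 on the other, and it bears nothing else.

What sits at C8? It is the carbonyl carbon of an acetyl group. Besides O9 it bears a methyl group and a doubly bonded oxygen atom that carries no label. As drawn, C8 stands three bonds from N5, along the path through O9 and C7.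

Does a second molecule take part? The step as drawn has one reactant and one product, and the two are isomers. The acetyl group moves within the molecule, from O9 to N5.

Which bonds change? N5-C8 forms and O9-C8 breaks. C7-O9 rises to a double bond, and C7-N5 drops to a single bond. The three-membered ring on C7 is drawn intact on both sides, and the methyl group on N5 stays in place. The acetyl group keeps its methyl group and its doubly bonded oxygen atom.

What is new in the product? It is an imide, in which N5 stands between two carbonyl carbons, C7 and C8, and still bears its methyl group.

Geometries from B3LYP-D3(BJ)/def2-SVP; on them electronic energies in the gas phase, barriers from the reactant at its lowest located minimum.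

0.0 kcal/mol: by so much this step's barrier moves from B3LYP/def2-SVP, 16.4 kcal/mol, to B3LYP-D3(BJ)/def2-SVP, 16.4 kcal/mol. That move has a median of -0.9 kcal/mol in its class (52 steps computed alike) and runs from -1.8 kcal/mol to +0.3 kcal/mol in eight of ten: this step lies inside that span. In eight of ten or more of these steps the class's median, added to the barrier at B3LYP/def2-SVP, gave the barrier at B3LYP-D3(BJ)/def2-SVP to within 1.2 kcal/mol: on a next step of the class computed alike allow for that much. For this step the sum is 15.5 kcal/mol and the barrier at B3LYP-D3(BJ)/def2-SVP 16.4 kcal/mol: 0.9 kcal/mol apart, within the allowance; with nothing added the two barriers lie 0.0 kcal/mol apart; this step is itself among the 52 steps counted.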